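The bonds to be made and broken in this step are read from its labelled drawing: `[CH:9]#[N+:7][S-:2].O=C/[CH:5]=[CH:8]/c1ccco1>>O=C[C@H:5]1[S:2][N:7]=[CH:9][C@@H:8]1c1ccco1`. The step drawn here, read from left to right, is a 1,3-dipolar cycloaddition of a nitrile sulfide to an alkene.

Two bonds have to be made, C9-C8 and S2-C5, and each links an atom of one molecule to an atom of the other. No pair of bonded atoms comes apart outright. C9-N7, a triple bond on the left, is drawn double on the right, and C8-C5 drops to a single bond. The nitrile sulfide on the left is a chain of three heavy atoms, C9, N7 and S2, with one hydrogen on C9, a formal positive charge on N7 and a formal negative charge on S2. Its partner is an aldehyde whose carbonyl carbon is attached to C5. C5 and C8 share a trans double bond and each carries one hydrogen, and C8 bears a furan ring through the ring carbon next to the ring oxygen. On the right stands one neutral molecule, a five-membered ring of S2, N7, C9, C8 and C5, in which C5 and C8 are stereocentres, each drawn with a defined configuration.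

Each reaction energy is taken between the separate, relaxed molecules of the two sides; the geometries come from B3LYP-D3(BJ)/def2-SVP and stay the same at both levels; the comparison is of electronic energies in the gas phase. The reaction energy of this step is -27.9 kcal/mol at B3LYP/def2-SVP, -36.1 kcal/mol at B3LYP-D3(BJ)/def2-SVP: a shift of -8.2 kcal/mol. For this class (792 counted steps), the shift has a median of -10.1 kcal/mol, eight of ten from -11.9 kcal/mol to -8.1 kcal/mol; this step, one of those counted, lies inside that span. For a further step in this class, the reaction energy at B3LYP-D3(BJ)/def2-SVP is estimated as the one at B3LYP/def2-SVP less 10.1 kcal/mol, with a margin of 2.0 kcal/mol (how far the span above reaches from its median); the margin is on the shift between the two levels alone, not on how accurate either level is. Applied to this step, the rule turns -27.9 kcal/mol into -38.0 kcal/mol (less 10.1 kcal/mol); at B3LYP-D3(BJ)/def2-SVP the calculation gives -36.1 kcal/mol, a gap of 1.9 kcal/mol, inside the margin. On the same geometries the more reliable ωB97M-V/def2-TZVP gives this step a reaction energy of -46.2 kcal/mol.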